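What has to be made and broken in `CC(=O)[N-:7][N+:5](C)=[CH2:1].FC(F)[C:9]#[CH:4]>>CC(=O)[N:7]1[N:5](C)[CH2:1][C:9](C(F)F)=[CH:4]1`? Two new bonds, C1-C9 and N7-C4, are made, and no bond is broken. As drawn, from left to right, this step is a 1,3-dipolar cycloaddition of an azomethine imine to an alkyne.

What are the two molecules? In `CC(=O)[N-:7][N+:5](C)=[CH2:1]` the methylene end C1 is double-bonded to the positively charged N5. N5 also bears a methyl group and is bonded to the negatively charged N7, which bears the acetyl group. `FC(F)[C:9]#[CH:4]` is a terminal alkyne: C4 bears one hydrogen, and C9 bears the difluoromethyl group.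

Where do the new bonds attach? C1 and N7 are the two ends of the chain C1, N5, N7, and C9 and C4 are the two ends of the alkyne.

What becomes of the multiple bonds? C1-N5 drops to a single bond, and the triple bond C9-C4 becomes a double bond.

What is new in the product? `CC(=O)[N:7]1[CH:4]=[C:9](C(F)F)[CH2:1][N:5]1C` is a neutral five-membered ring of N7, N5, C1, C9 and C4. C9 now bears C1 as well as the difluoromethyl group, and N7 bears C4 as well as the acetyl group.

On geometries from B3LYP-D3(BJ)/def2-SVP throughout: electronic energies in the gas phase, with barriers from the separated molecules. At B3LYP-D3(BJ)/def2-SVP this step's barrier is 3.8 kcal/mol, at ωB97M-V/def2-TZVP 8.8 kcal/mol: a move by +5.0 kcal/mol. In its class 392 steps are computed alike, median move +5.2 kcal/mol; between +4.0 kcal/mol and +6.7 kcal/mol fall eight of ten moves: this step lies inside that span. For a next step of this class computed alike, add the class's median to its barrier at B3LYP-D3(BJ)/def2-SVP and allow 1.5 kcal/mol either way for the barrier at ωB97M-V/def2-TZVP: eight of ten or more of the counted steps lay inside. This step's own two misses: 5.0 kcal/mol with nothing added, 0.2 kcal/mol with the median added (9.0 kcal/mol against 8.8 kcal/mol); the second is within the allowance. The 392 steps counted do not include this step.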